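`C[C:1]#[N+:9][CH-:2]/[C:6](C)=[N:5]/c1cccnc1`

Bonds to make and break, by the labels C1, N9, C2, C6 and N5: `C[C:1]#[N+:9][CH-:2]/[C:6](C)=[N:5]/c1cccnc1>>C[c:1]1[n:9][cH:2][c:6](C)[n:5]1-c1cccnc1`. As drawn, from left to right, this step is a ring closure of a C-imidoyl nitrile ylide to an imidazole.

The one bond made is C1-N5. Nothing breaks outright, and the other three changes are changes of bond order along the chain. C1-N9 is a triple bond in the reactant and drops to a double bond. C2-C6 is a single bond in the reactant and rises to a double bond. C6-N5 is a double bond in the reactant and drops to a single bond.

Now the reactant, atom by atom along that chain. C1 bears a methyl group and is joined to N9 by the triple bond. N9 carries the formal plus charge and is joined to C2. C2 carries the formal minus charge and one hydrogen, and is joined to C6. C6 bears the second methyl group and is joined to N5 by the double bond. N5 bears the pyridyl ring, attached through a carbon meta to the pyridine nitrogen. None of the atoms of that pyridyl ring is labelled, and none of its bonds is on the list of changes. The five labelled atoms form an open chain with C1 at one end and N5 at the other, and the new bond joins those two ends.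

The product is an imidazole, a five-membered ring, and both formal charges are gone. In it, C1 stands between N9 and N5 and bears its methyl group, and N5 is a ring nitrogen bearing the pyridyl ring.

Barriers from the reactant at its lowest located minimum, in electronic energy, in the gas phase, on geometries optimised at B3LYP-D3(BJ)/def2-SVP. -0.4 kcal/mol: by so much this step's barrier moves from B3LYP-D3(BJ)/def2-SVP, 1.3 kcal/mol, to ωB97M-V/def2-TZVP, 0.9 kcal/mol. Among the 40 steps of its class computed alike the median move is -0.5 kcal/mol; between -0.9 kcal/mol and +1.0 kcal/mol lie eight of ten: this step lies inside that span. Between B3LYP-D3(BJ)/def2-SVP and ωB97M-V/def2-TZVP the class's median move is small, -0.5 kcal/mol: on a next step of this class computed alike it is the allowance that counts: 1.5 kcal/mol around the barrier at B3LYP-D3(BJ)/def2-SVP with the median added, as in eight of ten or more of these steps. For this step the sum is 0.8 kcal/mol and the barrier at ωB97M-V/def2-TZVP 0.9 kcal/mol: 0.1 kcal/mol apart, within the allowance; taken as it is, the barrier at B3LYP-D3(BJ)/def2-SVP misses that at ωB97M-V/def2-TZVP by 0.4 kcal/mol; this step is one of the 40 steps counted.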